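The ring of six reacting atoms lies in this step: `[CH2:4]=[CH:8][CH:5]=[CH2:6].C[C:1](C)=[CH:9]C(=O)C(F)(F)F>>C[C:1]1(C)[CH2:4][CH:8]=[CH:5][CH2:6][C@@H:9]1C(=O)C(F)(F)F`. I walk round it: C4, C8, C5, C6, C9, C1. Two bonds form, C4-C1 and C6-C9. C1 carries two methyl groups. C9 carries the trifluoroacetyl group and one hydrogen. C1-C9 drops to a single bond. C8-C5 rises to a double bond. C4-C8 and C5-C6 drop to single bonds. That settles the bookkeeping.

The step drawn here, read from left to right, is a Diels-Alder reaction.

The saddle point I take is endo, with the trifluoroacetyl carbonyl s-cis to the reacting C1-C9 double bond. How high is it? What does that height become in another kind of energy? What does it become at another level of theory? And in another medium?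

I fix my reference now: here the level is ωB97M-V/def2-TZVP//B3LYP-D3(BJ)/def2-SVP in the gas phase, energies are told in electronic energy and a barrier is measured from the separated molecules, save where something else is named. The calculation gives a barrier of 19.8 kcal/mol in electronic energy above the separated molecules at ωB97M-V/def2-TZVP//B3LYP-D3(BJ)/def2-SVP in the gas phase. That is my bare starting number.

Now I go through the kinds of energy, one at a time. With the zero-point term included, I get a barrier of 22.1 kcal/mol in electronic energy with zero-point energy above the separated molecules at ωB97M-V/def2-TZVP//B3LYP-D3(BJ)/def2-SVP in the gas phase. The enthalpy of activation is the enthalpy of the saddle point minus that of the separated molecules, with vibrational energy counted in. The computed step carries a barrier of 20.9 kcal/mol in enthalpy above the separated molecules at ωB97M-V/def2-TZVP//B3LYP-D3(BJ)/def2-SVP in the gas phase. Free energy comes next, and I start with the harmonic treatment. I write down a barrier of 36.1 kcal/mol in free energy (harmonic, 1 atm) above the separated molecules at ωB97M-V/def2-TZVP//B3LYP-D3(BJ)/def2-SVP in the gas phase. Then I switch the treatment of the low modes and arrive at a barrier of 36.2 kcal/mol in free energy (low modes after Grimme, 1 atm) above the separated molecules at ωB97M-V/def2-TZVP//B3LYP-D3(BJ)/def2-SVP in the gas phase. The standard state is the last switch. The harmonic treatment now stands at a barrier of 34.2 kcal/mol in free energy (harmonic, 1 M) above the separated molecules at ωB97M-V/def2-TZVP//B3LYP-D3(BJ)/def2-SVP in the gas phase. With the low modes switched again, I note a barrier of 34.3 kcal/mol in free energy (low modes after Grimme, 1 M) above the separated molecules at ωB97M-V/def2-TZVP//B3LYP-D3(BJ)/def2-SVP in the gas phase.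

Next I keep the geometries and change the level of theory. On the geometries optimised at B3LYP-D3(BJ)/def2-SVP, the saddle point's and those of the minima on both sides, the barrier in electronic energy above the separated molecules in the gas phase comes to 13.2 kcal/mol at B3LYP-D3(BJ)/def2-SVP, 12.7 kcal/mol at B3LYP-D3(BJ)/6-31G(d), 15.0 kcal/mol at M06-2X/6-31G(d), 16.9 kcal/mol at ωB97X-D/def2-SVP and 19.8 kcal/mol at ωB97M-V/def2-TZVP. I take the shifts one by one against the level of the geometries. Set against B3LYP-D3(BJ)/def2-SVP, B3LYP-D3(BJ)/6-31G(d)//B3LYP-D3(BJ)/def2-SVP moves the barrier, counted from the separated molecules, by 0.5 kcal/mol: the two values count as about the same; both barriers are in electronic energy in the gas phase. Then comes the next one: set against B3LYP-D3(BJ)/def2-SVP, M06-2X/6-31G(d)//B3LYP-D3(BJ)/def2-SVP raises the barrier, counted from the separated molecules, by 1.8 kcal/mol; both barriers are in electronic energy in the gas phase. And the third: set against B3LYP-D3(BJ)/def2-SVP, ωB97X-D/def2-SVP//B3LYP-D3(BJ)/def2-SVP raises the barrier, counted from the separated molecules, by 3.7 kcal/mol; both barriers are in electronic energy in the gas phase.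

One switch remains, and I take its cases in turn. At B3LYP-D3(BJ)/def2-SVP, in electronic energy, a conductor-like polarizable continuum model of acetonitrile in place of the gas phase moves the barrier, counted from the separated molecules, by 0.1 kcal/mol: the two values count as about the same. Then, at B3LYP-D3(BJ)/def2-SVP, in electronic energy, the SMD (solvation model based on density) continuum model of acetonitrile in place of the gas phase moves the barrier, counted from the separated molecules, by 0.1 kcal/mol: the two values count as about the same. I turn to toluene. Here, at B3LYP-D3(BJ)/def2-SVP, in electronic energy, a conductor-like polarizable continuum model of toluene in place of the gas phase moves the barrier, counted from the separated molecules, by 0.0 kcal/mol: the two values count as about the same. And finally, at B3LYP-D3(BJ)/def2-SVP, in electronic energy, the SMD (solvation model based on density) continuum model of toluene in place of the gas phase moves the barrier, counted from the separated molecules, by 0.5 kcal/mol: the two values count as about the same.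

Where does the step lead? The ring closure has a reaction energy of -34.0 kcal/mol in electronic energy between the minima at the two ends of the path at B3LYP-D3(BJ)/def2-SVP in the gas phase. It also has a reaction energy of -38.6 kcal/mol in electronic energy between the minima at the two ends of the path at ωB97M-V/def2-TZVP//B3LYP-D3(BJ)/def2-SVP in the gas phase.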